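`CC(C)C/[CH:1]=[CH:7]/[O:8][CH2:9][CH:5]=[CH2:4]`

Two bonds define this step: C1-C4 forms and O8-C9 breaks. In the starting ether `CC(C)C/[CH:1]=[CH:7]/[O:8][CH2:9][CH:5]=[CH2:4]`, O8 links the vinylic carbon C7 to the allylic methylene C9. C7 carries a double bond to C1, and C9 is joined through C5 to the terminal methylene C4. In the same step the drawn double bonds change places. C7-O8 rises to a double bond and becomes the carbonyl group of the aldehyde. C9-C5 rises to a double bond and becomes the new terminal alkene. C1-C7 drops to a single bond, and C5-C4 drops to a single bond. The product is `CC(C)C[C@@H:1]([CH2:4][CH:5]=[CH2:9])[CH:7]=[O:8]`, in which C1 is a stereocentre that bears the isobutyl group, the allyl group and the aldehyde carbon. At the saddle point the reacting atoms C1, C7, O8, C9, C5 and C4 form a ring of six atoms, and the optimised structure has it as a boat. The saddle point and the minima on both sides were optimised at B3LYP-D3(BJ)/def2-SVP in the gas phase; every other level enters as a single point on those geometries.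

How high is the barrier of this step, and how does the number depend on the level that is named with it? A convention comes before any energy: unless something else is named, an energy here is an electronic energy at B3LYP-D3(BJ)/def2-SVP in the gas phase, and a barrier is counted from the reactant at its lowest located minimum. The calculation places the saddle point at a barrier of 31.2 kcal/mol in electronic energy above the reactant at its lowest located minimum at B3LYP-D3(BJ)/def2-SVP in the gas phase.

The shifts away from this level are taken one level after another. For the hybrid with the same basis set as the geometry, in electronic energy in the gas phase, the change from B3LYP-D3(BJ)/def2-SVP to PBE0-D3(BJ)/def2-SVP//B3LYP-D3(BJ)/def2-SVP raises the barrier, counted from the reactant at its lowest located minimum, by 3.5 kcal/mol. With the triple-zeta basis set, in electronic energy in the gas phase, the change from B3LYP-D3(BJ)/def2-SVP to PBE0-D3(BJ)/def2-TZVP//B3LYP-D3(BJ)/def2-SVP raises the barrier, counted from the reactant at its lowest located minimum, by 1.9 kcal/mol. Next come two levels that share another functional. In electronic energy in the gas phase, the change from B3LYP-D3(BJ)/def2-SVP to M06-2X/6-311+G(d,p)//B3LYP-D3(BJ)/def2-SVP raises the barrier, counted from the reactant at its lowest located minimum, by 6.3 kcal/mol. In electronic energy in the gas phase, the change from B3LYP-D3(BJ)/def2-SVP to M06-2X/def2-TZVP//B3LYP-D3(BJ)/def2-SVP raises the barrier, counted from the reactant at its lowest located minimum, by 7.4 kcal/mol. For the remaining level, in electronic energy in the gas phase, the change from B3LYP-D3(BJ)/def2-SVP to ωB97M-V/def2-TZVP//B3LYP-D3(BJ)/def2-SVP raises the barrier, counted from the reactant at its lowest located minimum, by 6.1 kcal/mol.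

What are the barriers themselves, in the same order? The single points yield a barrier of 34.8 kcal/mol in electronic energy above the reactant at its lowest located minimum at PBE0-D3(BJ)/def2-SVP//B3LYP-D3(BJ)/def2-SVP in the gas phase. Then comes a barrier of 33.1 kcal/mol in electronic energy above the reactant at its lowest located minimum at PBE0-D3(BJ)/def2-TZVP//B3LYP-D3(BJ)/def2-SVP in the gas phase. The third value is a barrier of 37.6 kcal/mol in electronic energy above the reactant at its lowest located minimum at M06-2X/6-311+G(d,p)//B3LYP-D3(BJ)/def2-SVP in the gas phase. Its partner is a barrier of 38.7 kcal/mol in electronic energy above the reactant at its lowest located minimum at M06-2X/def2-TZVP//B3LYP-D3(BJ)/def2-SVP in the gas phase. The series of barriers closes with a barrier of 37.3 kcal/mol in electronic energy above the reactant at its lowest located minimum at ωB97M-V/def2-TZVP//B3LYP-D3(BJ)/def2-SVP in the gas phase.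

What does the exchange of the ether for the aldehyde return in energy? At the geometry's own level the computed value is a -15.2 kcal/mol reaction energy in electronic energy between the separate, relaxed molecules of the two sides at B3LYP-D3(BJ)/def2-SVP in the gas phase. The single points come to a -15.9 kcal/mol reaction energy in electronic energy between the separate, relaxed molecules of the two sides at PBE0-D3(BJ)/def2-SVP//B3LYP-D3(BJ)/def2-SVP in the gas phase and a -15.5 kcal/mol reaction energy in electronic energy between the separate, relaxed molecules of the two sides at PBE0-D3(BJ)/def2-TZVP//B3LYP-D3(BJ)/def2-SVP in the gas phase. The next pair is a -15.3 kcal/mol reaction energy in electronic energy between the separate, relaxed molecules of the two sides at M06-2X/6-311+G(d,p)//B3LYP-D3(BJ)/def2-SVP in the gas phase and a -13.5 kcal/mol reaction energy in electronic energy between the separate, relaxed molecules of the two sides at M06-2X/def2-TZVP//B3LYP-D3(BJ)/def2-SVP in the gas phase. The remaining entry is a -16.3 kcal/mol reaction energy in electronic energy between the separate, relaxed molecules of the two sides at ωB97M-V/def2-TZVP//B3LYP-D3(BJ)/def2-SVP in the gas phase.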